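`O=[S@@:7]1[O:2][CH2:5][CH:9]=[CH:3][C@H:8]1c1ccccc1F>>O=[S:7]=[O:2].Fc1ccccc1/[CH:8]=[CH:3]/[CH:9]=[CH2:5]`

`COC[C@@H:8]1[CH:3]=[CH:9][CH2:5][O:2][S@:7]1=O>>COC/[CH:8]=[CH:3]/[CH:9]=[CH2:5].O=[S:7]=[O:2]`

As drawn, from left to right, either reaction is a retro-hetero-Diels-Alder loss of sulfur dioxide from a sultine to a diene.

The single change between the two structures is the group on C8: a 2-fluorophenyl group in the 2-fluorophenyl member, a methoxymethyl group in the methoxymethyl member. Each reactant is a six-membered ring of S7, O2, C5, C9, C3 and C8. Within the ring, S7 is bonded to O2 and C8; outside it, S7 carries a second, doubly bonded oxygen. C5 is a methylene carbon between O2 and C9, C9 and C3 share the double bond of the ring, and C8 stands between C3 and S7, with one hydrogen beside the varied group. In both members two bonds break, C8-S7 and C5-O2. C8-C3 rises to a double bond, C9-C5 rises to a double bond, O2-S7 rises to a double bond, and C3-C9 drops to a single bond. The varied group is attached directly to an atom of a breaking bond. In the 2-fluorophenyl member, the ring carbon bonded to C8 stands next to the carbon bearing fluorine; in the methoxymethyl member, the methylene carbon bonded to C8 bears the methoxy oxygen. The products are sulfur dioxide, which contains S7 and O2, and a diene of C8, C3, C9 and C5, with a methylene end at C5 and the varied group at C8.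

A gap is called only where it is larger than 1.0 kcal/mol; the numbers compared are electronic energies at B3LYP-D3(BJ)/def2-SVP; a barrier means, for both members, the height above the reactant at its lowest located minimum; one set of geometries, from the gas phase, serves both media. The 2-fluorophenyl member's barrier stands at 18.3 kcal/mol and the methoxymethyl member's at 20.7 kcal/mol in the gas phase; between the two lies a gap of 2.4 kcal/mol, the 2-fluorophenyl member being the lower. The barriers in a conductor-like polarizable continuum model of acetonitrile are 19.0 kcal/mol for the 2-fluorophenyl member and 20.6 kcal/mol for the methoxymethyl member; the gap is 1.6 kcal/mol, and the lower barrier is the 2-fluorophenyl member's. The 2-fluorophenyl member's barrier moves by +0.7 kcal/mol from the gas phase to the conductor-like model of acetonitrile, the methoxymethyl member's by -0.1 kcal/mol: the gap (the methoxymethyl member's barrier less the 2-fluorophenyl member's) goes from +2.4 kcal/mol to +1.6 kcal/mol and so moves by 0.8 kcal/mol. With 240 pairs of 221 reactions of this class counted, a single barrier moves by a median of 0.5 kcal/mol, the gap of a pair by a median of 0.3 kcal/mol, signs left aside; eight of ten gaps keep within 0.7 kcal/mol; where the gap is called in the gas phase, in 117 pairs, the order holds in the conductor-like model of acetonitrile in 109, turns in none and is too close to call in 8; the count holds this pair too. With a further pair of the class in view, the gap in the gas phase carries over to the conductor-like model of acetonitrile as it is, within 0.7 kcal/mol in eight cases of ten; a single barrier moves further, though by less than twice as much: 0.5 kcal/mol in the median against 0.3 kcal/mol; how true the continuum model is lies outside these numbers. The gap of this pair moves by 0.8 kcal/mol, which lies beyond the 0.7 kcal/mol of eight in ten; the order of the two holds, with the 2-fluorophenyl member the lower in the gas phase as in the conductor-like model of acetonitrile.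

How often such an estimate holds was counted on some computed cases of the class; for further cases it may hold less often.

On the same geometries the more reliable ωB97M-V/def2-TZVP gives gas-phase barriers of 26.7 kcal/mol for the 2-fluorophenyl member and 25.9 kcal/mol for the methoxymethyl member. By those values the two barriers are too close to rank. In acetonitrile, by the same solvent shifts as above, they become 27.4 kcal/mol for the 2-fluorophenyl member and 25.8 kcal/mol for the methoxymethyl member, so there the methoxymethyl member has the lower barrier, the reverse of the order found above.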